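`C[Si](C)(C)[c:8]1o[cH:7][cH:1][cH:9]1.FC[CH:6]=[O:3]`

Shared by both reactions: the partner `O=CCF` and a five-membered ring with one oxygen, with C7 and C8 as the two ring carbons bonded to that oxygen. The trimethylsilyl member runs `C[Si](C)(C)[c:8]1o[cH:7][cH:1][cH:9]1.FC[CH:6]=[O:3]>>C[Si](C)(C)[C@@:8]12O[C@@H:7]([CH:1]=[CH:9]1)[C@@H:6](CF)[O:3]2`, and the ethyl member runs `CC[c:8]1o[cH:7][cH:1][cH:9]1.FC[CH:6]=[O:3]>>CC[C@@:8]12O[C@@H:7]([CH:1]=[CH:9]1)[C@@H:6](CF)[O:3]2`. In both, two bonds form, C7-C6 and C8-O3. C6-O3 drops to a single bond and C1-C9 rises to a double bond. The reacting atoms form a ring of six atoms at the transition state, endo in both members.

The one change is the group on C8. C8 takes a new bond in this step, so the varied group sits directly on a reacting atom.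

Open questions for later me: what does this swap do to the barrier? Does C8-O3, at the carbon carrying the group, respond, or C7-C6, at the other end of the ring oxygen? What happens to the charge on C8? Where does each step end?

Convention for these notes: unless something else is named, barriers are counted from the separated molecules and given in electronic energy, in the gas phase, at ωB97M-V/def2-TZVP//B3LYP-D3(BJ)/def2-SVP. For the barrier, going from the ethyl member to the trimethylsilyl member raises the barrier in electronic energy above the separated molecules at ωB97M-V/def2-TZVP//B3LYP-D3(BJ)/def2-SVP in the gas phase by 1.5 kcal/mol, from 17.7 kcal/mol to 19.2 kcal/mol.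

Now each transition state, bond by bond. The charges are IAO charges and the bond orders are of Wiberg's kind, in the IAO basis, at B3LYP-D3(BJ)/def2-SVP. Start with C8-O3, the new bond on the carbon that carries the group, and with the charges on the other reacting atoms: the two members are about the same in the share of its change in bond order that C8-O3 has made, the charge on C7, the charge on C6 and the charge on O3, all at the transition state.

Then C7-C6, the new bond at the other oxygen-bearing ring carbon: the share of its change in bond order that C7-C6 has made at the transition state of the trimethylsilyl member, 74%, is larger than that at the transition state of the ethyl member, 64%. Comparing the two new bonds inside each member, C7-C6 is further along than C8-O3 at the transition state of the ethyl member, and at the transition state of the trimethylsilyl member, C8-O3 is less advanced than C7-C6.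

Next, the carbon that carries the group: the charge on C8 at the transition state of the ethyl member, 0.33 e, is more positive than that at the transition state of the trimethylsilyl member, 0.05 e. As for where each saddle point sits on the path, the transition state is central in both members.

And where does each step end? In the calculation, the reaction energy in electronic energy between the separate, relaxed molecules of the two sides at ωB97M-V/def2-TZVP//B3LYP-D3(BJ)/def2-SVP in the gas phase for the trimethylsilyl member, 3.3 kcal/mol, is higher than that for the ethyl member, -3.3 kcal/mol.

One more look at the two barriers: the barrier in electronic energy above the separated molecules at B3LYP-D3(BJ)/def2-SVP in the gas phase for the ethyl member, 15.7 kcal/mol, and that for the trimethylsilyl member, 16.6 kcal/mol, are about the same.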